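What sits on the reacting atoms? In `C[Si](C)(C)[C:10](=[O:3])[CH:6]=[C:9]=[O:5]` the carbonyl carbon C10 carries a trimethylsilyl group and the oxygen O3, and it is joined through C6 to the ketene carbon C9, which bears O5. In `C[CH:4]=[O:1]` the aldehyde carbon C4 carries a methyl group and the oxygen O1.

Which bonds must change? O3-C4 forms and C9-O1 forms. The product `C[C@H]1OC(=O)C=C([Si](C)(C)C)O1` is a six-membered ring with two oxygen atoms in it.

How high a climb would one expect from the structures alone? The forecaster reasoned that C9 should be strongly electrophilic and should meet a lone pair of O1 without much twisting of orbitals. It reasoned that O3 could then attack C4, and that C4 would be activated once O1 donates to the ketene. The forecaster judged the silyl group to be remote from both new bonds, and it thought the methyl group on C4 would add a small cost. The forecaster expected the climb to be easier than that of an all-carbon cycloaddition. For the energy of reaction, it argued that trading a ketene and an aldehyde double bond for a cyclic ester and an enol ether should release energy.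

From where is the climb counted? As a convention, barriers are counted from the separated molecules; unless something else is named they are given in electronic energy, in the gas phase, at ωB97M-V/def2-TZVP//B3LYP-D3(BJ)/def2-SVP.

What does the saddle point cost on that scale? The calculation finds a barrier of 1.4 kcal/mol in electronic energy above the separated molecules at ωB97M-V/def2-TZVP//B3LYP-D3(BJ)/def2-SVP in the gas phase. On the barrier, the blind forecast of 12.0 kcal/mol for the barrier in electronic energy above the separated molecules at ωB97M-V/def2-TZVP//B3LYP-D3(BJ)/def2-SVP in the gas phase came out 10.6 kcal/mol too high. The blind forecast of -25.0 kcal/mol for the reaction energy in electronic energy between the separate, relaxed molecules of the two sides at ωB97M-V/def2-TZVP//B3LYP-D3(BJ)/def2-SVP in the gas phase came out 12.1 kcal/mol too high.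

What do other kinds of energy make of the same saddle point? With vibrations at rest included there is a barrier of 3.2 kcal/mol in electronic energy with zero-point energy above the separated molecules at ωB97M-V/def2-TZVP//B3LYP-D3(BJ)/def2-SVP in the gas phase, and next comes a barrier of 2.5 kcal/mol in enthalpy above the separated molecules at ωB97M-V/def2-TZVP//B3LYP-D3(BJ)/def2-SVP in the gas phase. The step to free energy leads to a barrier of 15.4 kcal/mol in free energy (harmonic, 1 atm) above the separated molecules at ωB97M-V/def2-TZVP//B3LYP-D3(BJ)/def2-SVP in the gas phase. Treating the low modes differently yields a barrier of 16.0 kcal/mol in free energy (low modes after Grimme, 1 atm) above the separated molecules at ωB97M-V/def2-TZVP//B3LYP-D3(BJ)/def2-SVP in the gas phase.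

Which concentration is meant? The standard state of a free energy for dissolved species is a fixed molar concentration of each species in place of a fixed gas pressure. On that basis the computed value is a barrier of 14.1 kcal/mol in free energy (low modes after Grimme, 1 M) above the separated molecules at ωB97M-V/def2-TZVP//B3LYP-D3(BJ)/def2-SVP in the gas phase.

What do other levels say of the same geometries? Side by side, keeping the structures of the saddle point and of the minima on both sides as B3LYP-D3(BJ)/def2-SVP gave them, the barrier in electronic energy above the separated molecules in the gas phase is -3.8 kcal/mol at B3LYP-D3(BJ)/def2-SVP, -0.1 kcal/mol at M06-2X/6-31G(d), 2.6 kcal/mol at M06-2X/def2-TZVP, -3.5 kcal/mol at PBE0-D3(BJ)/def2-SVP and 1.4 kcal/mol at ωB97M-V/def2-TZVP. Against the level of the geometry, going from B3LYP-D3(BJ)/def2-SVP to M06-2X/def2-TZVP//B3LYP-D3(BJ)/def2-SVP, in electronic energy in the gas phase, raises the barrier, counted from the separated molecules, by 6.5 kcal/mol. For the other hybrid functional, going from B3LYP-D3(BJ)/def2-SVP to PBE0-D3(BJ)/def2-SVP//B3LYP-D3(BJ)/def2-SVP, in electronic energy in the gas phase, moves the barrier, counted from the separated molecules, by 0.3 kcal/mol, which counts as about the same.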